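`CCOC(=O)[C:9]1=[CH:3][CH2:8][C:6](=[O:7])[C@@H:2]1C>>CCOC(=O)/[C:9]([CH:3]=[CH2:8])=[CH:2]\C.[C-:6]#[O+:7]` is the ethoxycarbonyl member, and `CC[C:9]1=[CH:3][CH2:8][C:6](=[O:7])[C@@H:2]1C>>CC/[C:9]([CH:3]=[CH2:8])=[CH:2]\C.[C-:6]#[O+:7]` is the ethyl member. The pair shown is made of two reactions of a single class: from left to right as drawn, a cheletropic loss of carbon monoxide from a cyclic ketone to a diene each time.

Both reactions have one molecule on the left-hand side and two on the right-hand side. On the left stands a five-membered ring of C9, C3, C8, C6 and C2: C6 is the ketone carbon with O7 on it, C2 carries a methyl group, and a double bond joins C9 and C3. On the right stand carbon monoxide, made of C6 and O7, and an open-chain diene that runs from C8 through C3 and C9 to C2. C8-C6 and C2-C6 break, so the ring is open. C8-C3 rises to a double bond, C9-C2 rises to a double bond, and C3-C9 drops to a single bond. C6-O7, a double bond on the left, is the triple bond of carbon monoxide on the right. The one group that is changed is an ethoxycarbonyl group in the ethoxycarbonyl member and an ethyl group in the ethyl member. On each side it stands directly on C9, an atom whose bonds change. C9 is next to C3 and C2, and two bonds from C6 and from C8.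

The same structures, those optimised at B3LYP-D3(BJ)/def2-SVP, are used at both levels; lower means more negative or less positive, and a lower member is named only where the two differ by more than 1.0 kcal/mol; for both members the reaction energy is taken between the separate, relaxed molecules of the two sides, right-hand side less left-hand side; the four reaction energies are electronic energies, computed for the gas phase. The ethoxycarbonyl member's reaction energy at B3LYP-D3(BJ)/def2-SVP amounts to 32.7 kcal/mol, the ethyl member's to 30.0 kcal/mol; the ethyl member's reaction energy is the lower of the two, by 2.7 kcal/mol. For the reaction energy at ωB97M-V/def2-TZVP the calculation returns 28.4 kcal/mol for the ethoxycarbonyl member and 25.8 kcal/mol for the ethyl member: a difference of 2.6 kcal/mol, and the ethyl member lies lower. The difference, the ethyl member's reaction energy less the ethoxycarbonyl member's, is what a formal exchange would cost or give: the ethyl member's reaction forwards together with the ethoxycarbonyl member's backwards. The step from B3LYP-D3(BJ)/def2-SVP to ωB97M-V/def2-TZVP changes the reaction energy of the ethoxycarbonyl member by -4.3 kcal/mol and that of the ethyl member by -4.2 kcal/mol; the difference was -2.7 kcal/mol and becomes -2.6 kcal/mol: a change of 0.1 kcal/mol. From 264 reactions of this class 320 pairs were formed and counted: a reaction energy shifts by 4.5 kcal/mol in the median, a difference by 0.5 kcal/mol (sizes only); eight in ten differences change by 1.1 kcal/mol at most; 192 pairs can be ranked at B3LYP-D3(BJ)/def2-SVP, and at ωB97M-V/def2-TZVP the ranking is unchanged in 148, reversed in none and lost, as too close, in 44; that count includes this pair. If the pair is a new one of this class, take the difference as it stands at B3LYP-D3(BJ)/def2-SVP and use that value at ωB97M-V/def2-TZVP: eight pairs out of ten stay within 1.1 kcal/mol; in 148 of the 192 ranked pairs the lower member stays the same; for a single reaction energy the median shift is 4.5 kcal/mol, two times the difference's 0.5 kcal/mol or more; agreement between the two settings is counted; the accuracy of either level is a separate matter. This pair's own difference changes by 0.1 kcal/mol between the two settings, within the rule's 1.1 kcal/mol; at B3LYP-D3(BJ)/def2-SVP as at ωB97M-V/def2-TZVP, the lower reaction energy belongs to the ethyl member.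

How often such an estimate holds was counted on some computed cases of the class; for further cases it may hold less often.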